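The bonds to watch in `Clc1ccccc1CC[S@H+:9][SiH2-:4]>>Clc1ccccc1CC[S:9][SiH3:4]` are these: Si4-H9 forms, S9-H9 breaks. On the left, S9 carries H9, Si4 and the carbon chain, with a positive formal charge on S9 and a negative one on Si4. On the right, both formal charges are gone and Si4 holds three hydrogens, the former H9 among them. The chain and its chlorinated benzene ring are drawn alike on both sides. The step drawn here, read from left to right, is a shift of a hydrogen from sulfur to silicon in the Lewis adduct of a silylene with a single thiol molecule, the second half of the insertion into the S-H bond, computed in the gas phase.

So we have a saddle point between two minima, and we ask how high it stands. Which number do we write beside it? Where does that number go if we replace bare electronic energy with enthalpy or free energy? And where does it go if we keep the geometries and change the method?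

We need a convention before we write anything: unless something else is named, barriers are counted from the reactant at its lowest located minimum and given in electronic energy, in the gas phase, at ωB97M-V/def2-TZVP//B3LYP-D3(BJ)/def2-SVP. Counted that way, the board carries a barrier of 20.3 kcal/mol at ωB97M-V/def2-TZVP//B3LYP-D3(BJ)/def2-SVP in the gas phase, in electronic energy, above the reactant at its lowest located minimum.

Now we walk through the kinds of energy, one rung at a time. Bringing in the vibrations at their zero point, we write a barrier of 18.1 kcal/mol at ωB97M-V/def2-TZVP//B3LYP-D3(BJ)/def2-SVP in the gas phase, in electronic energy with zero-point energy, above the reactant at its lowest located minimum. The enthalpy of activation is the heat taken up at constant pressure in going from the reactant to the saddle point. On that rung we write a barrier of 18.0 kcal/mol at ωB97M-V/def2-TZVP//B3LYP-D3(BJ)/def2-SVP in the gas phase, in enthalpy, above the reactant at its lowest located minimum. Free energy is the next rung, with a barrier of 18.0 kcal/mol at ωB97M-V/def2-TZVP//B3LYP-D3(BJ)/def2-SVP in the gas phase, in free energy (harmonic, 1 atm), above the reactant at its lowest located minimum. Treating the low modes differently brings us to a barrier of 18.1 kcal/mol at ωB97M-V/def2-TZVP//B3LYP-D3(BJ)/def2-SVP in the gas phase, in free energy (low modes after Grimme, 1 atm), above the reactant at its lowest located minimum. Moving the standard state, we have a barrier of 18.0 kcal/mol at ωB97M-V/def2-TZVP//B3LYP-D3(BJ)/def2-SVP in the gas phase, in free energy (harmonic, 1 M), above the reactant at its lowest located minimum. Its partner with the other treatment of the low modes is a barrier of 18.1 kcal/mol at ωB97M-V/def2-TZVP//B3LYP-D3(BJ)/def2-SVP in the gas phase, in free energy (low modes after Grimme, 1 M), above the reactant at its lowest located minimum.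

We walk the same rungs once more in the energies of the optimisation itself. There, going from electronic energy to electronic energy with zero-point energy at B3LYP-D3(BJ)/def2-SVP in the gas phase lowers the barrier, counted from the reactant at its lowest located minimum, by 2.2 kcal/mol, and going from electronic energy to enthalpy at B3LYP-D3(BJ)/def2-SVP in the gas phase lowers the barrier, counted from the reactant at its lowest located minimum, by 2.3 kcal/mol. Likewise, going from electronic energy to free energy (harmonic, 1 atm) at B3LYP-D3(BJ)/def2-SVP in the gas phase lowers the barrier, counted from the reactant at its lowest located minimum, by 2.3 kcal/mol, and going from electronic energy to free energy (low modes after Grimme, 1 atm) at B3LYP-D3(BJ)/def2-SVP in the gas phase lowers the barrier, counted from the reactant at its lowest located minimum, by 2.2 kcal/mol. The standard state comes in the same way: going from electronic energy to free energy (harmonic, 1 M) at B3LYP-D3(BJ)/def2-SVP in the gas phase lowers the barrier, counted from the reactant at its lowest located minimum, by 2.3 kcal/mol, and going from electronic energy to free energy (low modes after Grimme, 1 M) at B3LYP-D3(BJ)/def2-SVP in the gas phase lowers the barrier, counted from the reactant at its lowest located minimum, by 2.2 kcal/mol.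

Now we hold the structures still and change the method. With the saddle point and the minima on both sides kept as optimised at B3LYP-D3(BJ)/def2-SVP, the barrier in electronic energy above the reactant at its lowest located minimum in the gas phase comes to 16.9 kcal/mol at B3LYP-D3(BJ)/def2-SVP, 17.0 kcal/mol at B3LYP/6-31G(d), 18.9 kcal/mol at B3LYP-D3(BJ)/6-31G(d), 18.4 kcal/mol at ωB97X-D/def2-SVP and 20.3 kcal/mol at ωB97M-V/def2-TZVP. We take these pair by pair. With B3LYP-D3(BJ)/def2-SVP as the reference, B3LYP/6-31G(d)//B3LYP-D3(BJ)/def2-SVP moves the barrier, counted from the reactant at its lowest located minimum, by no more than 0.1 kcal/mol, in electronic energy in the gas phase: the two values count as about the same. Next on the board, with B3LYP-D3(BJ)/def2-SVP as the reference, B3LYP-D3(BJ)/6-31G(d)//B3LYP-D3(BJ)/def2-SVP gives a barrier, counted from the reactant at its lowest located minimum, that is 2.0 kcal/mol higher, in electronic energy in the gas phase. And for the remaining pair, with B3LYP-D3(BJ)/def2-SVP as the reference, ωB97X-D/def2-SVP//B3LYP-D3(BJ)/def2-SVP gives a barrier, counted from the reactant at its lowest located minimum, that is 1.5 kcal/mol higher, in electronic energy in the gas phase.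

Where does the step lead? We find a reaction energy of -43.8 kcal/mol at B3LYP-D3(BJ)/def2-SVP in the gas phase, in electronic energy, between the minima at the two ends of the path. We end with a reaction energy of -45.4 kcal/mol at ωB97M-V/def2-TZVP//B3LYP-D3(BJ)/def2-SVP in the gas phase, in electronic energy, between the minima at the two ends of the path.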